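Two bonds have to break in `CC(C)C[C@H:3]1[CH2:9][C:7](=O)[CH2:1]1>>CC(C)C[CH:3]=[CH2:1].O=[C:7]=[CH2:9]`, and they are C9-C3 and C1-C7. As drawn, from left to right, this step is a [2+2] cycloreversion of a cyclobutanone to a ketene and an alkene.

What are you looking at on the left? One molecule, with a four-membered ring of carbons running C3, C9, C7, C1, and C1 is bonded to C3 to close it. C7 is the carbonyl carbon: it bears the oxygen through a double bond and has C9 and C1 as its ring neighbours. C9 and C1 are both methylene carbons, each bearing two hydrogens. C3 stands across the ring from C7. It bears one hydrogen and the isobutyl group, the single substituent on the ring: a methylene attached to C3, then a carbon with two methyl groups.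

Where do the two breaking bonds lie? On opposite sides of the ring. C9-C3 joins one methylene carbon to the substituted carbon, and C1-C7 joins the other methylene carbon to the carbonyl carbon. Which ring bonds remain? C9-C7 and C3-C1, the other opposite pair. C9-C7 rises to a double bond, and C3-C1 rises to a double bond. As drawn, no bond forms between atoms that are unbonded in the reactant.

What do you have on the right? Two molecules from one: the ketene `[CH2:9]=[C:7]=O`, in which C7 now bears two double bonds, one to oxygen and one to C9, and the alkene `[CH2:1]=[CH:3]CC(C)C`, in which C3, with its hydrogen and its isobutyl group, is double-bonded to the terminal methylene C1.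

Counted from the reactant at its lowest located minimum; in this class one molecule passes through the saddle point; all at B3LYP-D3(BJ)/def2-SVP, geometries and harmonic frequencies too, as an ideal gas at 298.15 K and 1 atm. From electronic to Gibbs free energy a barrier adds three changes: zero-point energy, thermal enthalpy, and entropy times minus the temperature. A correction of -1.9 kcal/mol leads from 45.6 kcal/mol in electronic energy to 43.7 kcal/mol in free energy. Four in five of 44 counted reactions of the class show a correction from -2.7 kcal/mol to -1.4 kcal/mol, median -1.9 kcal/mol; here it lies inside that range. Among these reactions a correction of -1.9 kcal/mol brought the electronic barrier to the one in free energy, within a margin of 0.8 kcal/mol, in at least four cases in five. Here: 45.6 kcal/mol less 1.9 kcal/mol leaves 43.7 kcal/mol, against 43.7 kcal/mol computed: 0.0 kcal/mol apart, inside the margin.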